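`C[C:4]#[N+:1][O-:6].COB(OC)[C:3]#[CH:8]`

The question is which computed quantity changes along with the barrier when the group on C4 is varied across six members of one ring-forming reaction.

The ring in which the bonds change holds five atoms: C4, N1 and O6 from one molecule, C3 and C8 from the other. The methyl member shows this as drawn: `C[C:4]#[N+:1][O-:6].COB(OC)[C:3]#[CH:8]>>COB(OC)[c:3]1[o:6][n:1][c:4](C)[cH:8]1`. All six members share the molecule `[CH:8]#[C:3]B(OC)OC`, in which C3 carries the boron with its two methoxy groups and C8 carries one hydrogen. The other molecule brings the chain of C4, N1 and O6, with the varied group on C4. Two new bonds form in every member, C4-C8 and O6-C3, and these two bonds close the ring. C4-N1 and C8-C3 are each drawn triple in the reactants, and both stand in the new ring of the product. In the methyl product, `COB(OC)[c:3]1[cH:8][c:4](C)[n:1][o:6]1`, the boron sits on C3 beside O6, the methyl group sits on C4 beside N1, and C8 with its hydrogen lies between C3 and C4.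

The members differ in one place alone, and that place is a reacting atom. C4 is one end of the new bond C4-C8. N1 lies between C4 and O6, so the other new bond, O6-C3, has its end two bonds away from C4. C3 and C8 are drawn alike in all six members, and the five-membered ring at the transition state is common to all of them. What divides the members as drawn is the atom bound to C4. In the bromo member, `[O-:6][N+:1]#[C:4]Br`, and the chloro member, `[O-:6][N+:1]#[C:4]Cl`, that atom is a halogen. In the other four it is carbon. Three of these have a saturated carbon there: the methyl member, `C[C:4]#[N+:1][O-:6]`, the ethyl member, `CC[C:4]#[N+:1][O-:6]`, and the cyclopropyl member, `[O-:6][N+:1]#[C:4]C1CC1`, whose carbon on C4 belongs to a ring of three carbons. In the vinyl member, `C=C[C:4]#[N+:1][O-:6]`, the carbon on C4 holds a double bond to a methylene end.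

Two things are then open. How high is the barrier in each member? And which quantity changes from member to member along with it: the reaction energy, a distance, or a charge?

For the energies that now come, here the level is ωB97M-V/def2-TZVP//B3LYP-D3(BJ)/def2-SVP in the gas phase, energies are told in electronic energy and a barrier is measured from the separated molecules, save where something else is named. Take the methyl and vinyl members as the opening pair: in the calculation, the barrier in electronic energy above the separated molecules at ωB97M-V/def2-TZVP//B3LYP-D3(BJ)/def2-SVP in the gas phase for the methyl member, 11.7 kcal/mol, and that for the vinyl member, 12.3 kcal/mol, are about the same. The ethyl and bromo members form the second pair, where the barrier in electronic energy above the separated molecules at ωB97M-V/def2-TZVP//B3LYP-D3(BJ)/def2-SVP in the gas phase for the ethyl member, 11.2 kcal/mol, is higher than that for the bromo member, 8.6 kcal/mol. The cyclopropyl and chloro members complete the six, and here the barrier in electronic energy above the separated molecules at ωB97M-V/def2-TZVP//B3LYP-D3(BJ)/def2-SVP in the gas phase for the chloro member, 7.2 kcal/mol, is lower than that for the cyclopropyl member, 10.5 kcal/mol. Across all members the calculation spans a range of 5.1 kcal/mol between the lowest and the highest value of the barrier in electronic energy above the separated molecules at ωB97M-V/def2-TZVP//B3LYP-D3(BJ)/def2-SVP in the gas phase in the series.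

The reaction energy is the first candidate. Each member turns two separate molecules into one, and the energy of that change stands for all six. In the calculation, in rising order of the reaction energy in electronic energy between the separate, relaxed molecules of the two sides at ωB97M-V/def2-TZVP//B3LYP-D3(BJ)/def2-SVP in the gas phase: the chloro member, -91.5 kcal/mol; the bromo member, -88.6 kcal/mol; the cyclopropyl member, -80.8 kcal/mol, and the vinyl member, -80.8 kcal/mol, and the methyl member, -80.1 kcal/mol, and the ethyl member, -79.9 kcal/mol, about the same. Does the reaction energy go along with the barrier here? Among the six members, in every pair that differs in both, the lower barrier in electronic energy above the separated molecules at ωB97M-V/def2-TZVP//B3LYP-D3(BJ)/def2-SVP in the gas phase goes with the lower reaction energy between the separate, relaxed molecules of the two sides; in three further pairs the barrier differs though the reaction energy does not.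

The geometry at the transition state comes next. C4-C8 is the new bond that has the atom bearing the varied group at one end. In the optimised structures, in rising order of the length of C4-C8 at the transition state: the cyclopropyl member, 2.14 Å, and the ethyl member, 2.14 Å, and the methyl member, 2.14 Å, and the vinyl member, 2.15 Å, about the same; the bromo member, 2.21 Å, and the chloro member, 2.23 Å, about the same. Does the C4-C8 distance go along with the barrier? Among the six members, in every pair that differs in both, the lower barrier in electronic energy above the separated molecules at ωB97M-V/def2-TZVP//B3LYP-D3(BJ)/def2-SVP in the gas phase goes with the longer C4-C8 distance at the transition state; in four further pairs the barrier differs though that distance does not.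

The second new bond, O6-C3, has a distance of its own. The optimised methyl structure has O6-C3 at 2.52 Å at the transition state of the methyl member, and the optimised chloro structure has O6-C3 at 2.57 Å at the transition state of the chloro member.

Distances can be joined by bond orders and charges, and for these, by bond order is meant the Wiberg bond order in the IAO basis, by charge the IAO charge, at B3LYP-D3(BJ)/def2-SVP. How far along the way to the product has each new bond come? For the position of the saddle point, the transition state is early in all six members. In the calculation, C4-C8 has covered 24% of the way to its product bond order at the transition state of the methyl member, and O6-C3 has covered 13% of the way to its product bond order. For a member with a halogen on C4 the calculation finds that C4-C8 has covered 19% of the way to its product bond order at the transition state of the chloro member, and O6-C3 has covered 11% of the way to its product bond order.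

The charges remain, and they can be read atom by atom around the ring. The methyl structure has O6 with a charge of -0.32 e at the transition state of the methyl member and C8 with a charge of -0.22 e. The chloro structure has O6 with a charge of -0.30 e at the transition state of the chloro member and C8 with a charge of -0.21 e. The atom to ask about in all six members is C4, which bears the varied group. Computed for each member, in rising order of the charge on C4 at the transition state: the bromo member, -0.11 e; the chloro member, -0.05 e; the cyclopropyl member, 0.04 e, and the ethyl member, 0.05 e, and the methyl member, 0.05 e, and the vinyl member, 0.05 e, about the same. Does the charge on C4 go along with the barrier?

Among the six members, in eight of the nine pairs that differ in both, the lower barrier in electronic energy above the separated molecules at ωB97M-V/def2-TZVP//B3LYP-D3(BJ)/def2-SVP in the gas phase goes with the more negative charge on C4 at the transition state, in the other one with the more positive; in three further pairs the barrier differs though that charge does not.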